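On both sides of this step the same atoms stay bonded to the same partners, and the same drawing serves for the start and the end: `COC(=O)c1ccc2c(c1)NC(=O)/C2=C(\Nc1c[c:4]([CH3:1])[c:8](-[n:9]2[cH:3]cc[c:7]2[CH2:2]N(C)C)[cH:5]c1)c1ccccc1`. The moving part is the N9-C8 bond, which joins the nitrogen of the pyrrole ring to a carbon of the benzene ring bearing the methyl group. A secondary amine links that benzene ring to the far end of the molecule, where a lactam ring, fused to another benzene ring with a methyl ester, carries a double bond to a carbon bearing a phenyl group. The motion is a turn about the bond linking two aromatic rings, by way of the flat form. Of the four atoms beside the axis, C3 bears a hydrogen, C7 bears a methylene carbon, C5 bears a hydrogen and C4 bears a methyl group. Going through the plane brings C7 past C5 and C3 past C4.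

The forecaster read a hindered pyrrole carrying an aryl group on its nitrogen. It pictured the ring planes as almost perpendicular at the start, for the nitrogen lone pair was tied up in the pyrrole aromatic system and conjugation with the aryl ring gained little, though the arm on C7 might lean a little toward the aryl face. It judged this passage the easier of the two planar routes, because the two large groups stayed on opposite sides while the arm slid past H5 and H3 slid past the methyl on C4. Its comparison was the anti passage of a dialkyl biaryl built from two benzene rings, but the pyrrole ring splayed its substituents outward, and that widened the gaps and removed a sizeable part of the cost. Both clashes could also ease by in-plane bending at N9 and C8 and by rotating the arm, with its amine out of the plane and its methylene hydrogens toward H5. The distant enamine-oxindole part seemed to matter little beyond small electronic effects, and the forecaster committed to a moderate barrier.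

The calculation comes next, and the answer takes the forms in their order along the path. The source of both energies and geometries is OrbMol v2, which is a neural network potential. At the top of the barrier the twist of one ring against the other comes to 2°; it is about 85° in the starting form and about 80° in the final form. On the twist at the start the forecaster said 82°, which is about 3° too narrow. The measure is gas-phase electronic energy, from the starting form. The path from the starting form crosses a barrier of 15.4 kcal/mol. The barrier is that of a single starting conformer. On the barrier the forecaster gave 12.0 kcal/mol, which is 3.4 kcal/mol too low. The second minimum sits 1.2 kcal/mol above the first. The final form faces a return barrier of 14.2 kcal/mol. The potential stands in for ωB97M-V in def2-TZVPD. The contacts between the rings are the next item in the answer. Where C7 passes C5, H2···H5 closes to 1.91 Å at the top of the barrier. At the top of the barrier, where C3 meets C4, H3···H1 is down to 1.93 Å. The readings around the turning bond complete the account. N9-C8 comes to 1.44 Å at the top of the barrier, against 1.43 Å in the starting form and 1.43 Å in the final form. The angle C7-N9-C8 reads 129° at the top of the barrier, against 126° in the starting form and 126° in the final form. The dihedral angle C7-N9-C8-C4 is 179° at the top of the barrier. The passage with C7 facing C4 was not computed.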